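The groups on and next to the reacting atoms can be read off the reaction as drawn: `CO/[C:7]([C:1](=[OH+])[CH:5]=[CH2:4])=[CH:8]\C(C)(C)C>>CO[C:7]1=[C:1](O)[CH+:5][CH2:4][C@@H:8]1C(C)(C)C`. The step drawn here, read from left to right, is a Nazarov cyclisation.

The reactant holds a chain of five carbons, running C4, C5, C1, C7, C8, with a protonated carbonyl group at its centre. C1 is double-bonded to an oxygen that carries one hydrogen and the formal positive charge. On one side of C1 stands a vinyl group: C5 bears one hydrogen, and C4 is an unsubstituted methylene end. On the other side stands C7, which bears a methoxy group and is double-bonded to C8. C8 bears one hydrogen and a tert-butyl group, and the double bond between C7 and C8 is drawn with a defined geometry. The two ends of the chain therefore differ as drawn: C4 carries only hydrogens, whereas C8 carries the tert-butyl group and has the methoxy-bearing C7 as its neighbour.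

The two chain ends are the atoms that join, and the new bond C4-C8 forms. C4-C5 drops to a single bond, and C7-C8 drops to a single bond. The new bond closes a five-membered carbocycle in the product. C4 is now a ring methylene, and C8 is a stereocentre that bears hydrogen and the tert-butyl group. The formal positive charge stands on C5, the oxygen on C1 is a neutral hydroxyl group, and the ring double bond joins the hydroxyl-bearing C1 to the methoxy-bearing C7.

The geometries come from B3LYP-D3(BJ)/def2-SVP; the barriers, electronic energies in the gas phase, count from the reactant at its lowest located minimum. From M06-2X/def2-TZVP to ωB97M-V/def2-TZVP this step's barrier goes from 15.8 kcal/mol to 15.4 kcal/mol: by -0.4 kcal/mol. Among the 133 steps of its class computed alike the median move is -0.7 kcal/mol; between -1.4 kcal/mol and -0.2 kcal/mol lie eight of ten: this step lies inside that span. Add the class's median to a barrier at M06-2X/def2-TZVP: in eight of ten or more of these steps the sum lay within 0.7 kcal/mol of the barrier at ωB97M-V/def2-TZVP; on a next step of the class allow for as much. For this step the sum is 15.1 kcal/mol and the barrier at ωB97M-V/def2-TZVP 15.4 kcal/mol: 0.3 kcal/mol apart, within the allowance; taken as it is, the barrier at M06-2X/def2-TZVP misses that at ωB97M-V/def2-TZVP by 0.4 kcal/mol; this step is itself among the 133 steps counted.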